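In `C1C[N+:5]([O-:6])=[CH:9]C1.c1coc(C[C:7]#[CH:8])n1>>c1coc(C[C:7]2=[CH:8][O:6][N:5]3CCC[C@@H:9]32)n1`, two bonds have to be made, C9-C7 and O6-C8. As drawn, from left to right, this step is a 1,3-dipolar cycloaddition of a nitrone to an alkyne.

On the left stands the nitrone `[O-:6][N+:5]1=[CH:9]CCC1`, a five-membered ring of N5, C9 and three methylene carbons. N5 carries the formal positive charge and is bonded to O6, which carries the formal negative charge; N5 is also doubly bonded to C9, and C9 bears one hydrogen. Its partner `[CH:8]#[C:7]Cc1ncco1` is a terminal alkyne: C8 bears one hydrogen, and C7 bears a methylene group that joins it to the ring carbon lying between the nitrogen and the oxygen of an oxazole. On the right stands one molecule, `[CH:8]1=[C:7](Cc2ncco2)[C@H:9]2CCC[N:5]2[O:6]1`, with no formal charges. The two new bonds close a five-membered ring of C9, C7, C8, O6 and N5, and this ring shares the N5-C9 bond with the ring of the nitrone. No bond is broken outright. C9-N5 drops to a single bond, and C7-C8, a triple bond in the alkyne, is a double bond in the product. C9, bonded to N5, C7, a methylene carbon and a hydrogen, is a stereocentre in the product.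

Reaction energies are differences between the separate, relaxed molecules of the two sides; one set of geometries, optimised at B3LYP-D3(BJ)/def2-SVP, serves both levels; all energies are electronic energies in the gas phase. The reaction energy of this step is -51.6 kcal/mol at B3LYP-D3(BJ)/def2-SVP, -43.5 kcal/mol at B3LYP-D3(BJ)/def2-TZVP; that is a shift of +8.1 kcal/mol. Over 416 counted steps of this class, the shift has its median at +7.6 kcal/mol; +6.4 kcal/mol to +8.9 kcal/mol holds eight of ten; among those counted, this step lies inside that span. As to a further step of the class, add 7.6 kcal/mol to the value at B3LYP-D3(BJ)/def2-SVP, and the result estimates its reaction energy at B3LYP-D3(BJ)/def2-TZVP, with a margin of 1.3 kcal/mol, as far as that span reaches from the median; that margin is on the change of level alone. For this step the rule yields -51.6 kcal/mol plus 7.6 kcal/mol, that is -44.0 kcal/mol; at B3LYP-D3(BJ)/def2-TZVP the calculation gives -43.5 kcal/mol; the difference, 0.5 kcal/mol, is inside the margin.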